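How far along its path does the saddle point of this step lie, and where does that place the step among the steps of its class?

At the reactant end of the path, every bond still stands as drawn on the left of this reaction: `c1ccc([C@H:9]([F:1])[CH2:5][SiH3:6])nc1>>[F:1][SiH3:6].c1ccc([CH:9]=[CH2:5])nc1`.

As drawn, from left to right, this step is a four-centre beta-elimination of a 2-substituted ethylsilane.

The reactant, `c1ccc([C@H:9]([F:1])[CH2:5][SiH3:6])nc1`, is one neutral molecule, and no atom in it carries a formal charge. Its reacting atoms form a chain: F1 is bonded to C9, C9 to C5, and C5 to Si6. Fluorine and silicon therefore stand on neighbouring carbons.

C9 bears four different groups: the fluorine F1, one hydrogen, the methylene carbon C5 and a pyridine ring. The ring is joined to C9 through the ring carbon next to the ring nitrogen, so the nitrogen stands two bonds away from C9. As drawn, C9 is a stereocentre. C5 bears two hydrogens, and its other two bonds go to C9 and Si6. Si6 belongs to a silyl group and bears three hydrogens, with no further substituent.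

Reading across the arrow, one bond forms and two break. Si6-F1 forms and joins the two ends of the chain. Si6-C5 breaks, and C9-F1 breaks. C5-C9 rises to a double bond. No hydrogen changes its place as drawn: C9 keeps one, C5 keeps two and Si6 keeps three. The pyridine ring stands unchanged on both sides of the arrow, and it stays on C9.

The right side holds two neutral molecules in place of the one on the left. The first, `[F:1][SiH3:6]`, is the silyl group with F1 now bonded to Si6. The second, `c1ccc([CH:9]=[CH2:5])nc1`, is the pyridine ring with a vinyl group on the same ring carbon. In it, C9 is the alkene carbon bonded to the ring and C5 is the methylene end of the alkene. C9 now has three neighbours, so its stereocentre is gone.

Energies are electronic, at B3LYP-D3(BJ)/def2-SVP in the gas phase, counted from the minimum at the reactant end of the path; how far a bond has come means the share made of its change in Wiberg bond order between the path's two ends.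

33.6 kcal/mol up to the saddle point, -14.5 kcal/mol from end to end of the path.

At the saddle point Si6-F1 measures 1.89 Å (bond order 0.34), Si6-C5 measures 2.07 Å (bond order 0.56) and C9-F1 measures 1.93 Å (bond order 0.29).

51%: so far, on the mean, the three forming and breaking bonds have come at the saddle point; over 117 steps of the class, computed alike, the median is 54%, and the middle eight tenths run from 51% to 58%: this step lies at the lower edge of that span, within a point of its end.

These steps split at their median reaction energy, -7.2 kcal/mol: the more downhill half has its saddle points at a median of 54%, the other half at 55%: within a point of each other: in this class the two halves do not part; this step is of the more downhill half.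

Taken class by class, 167 classes computed alike: the classes' saddle points lie at a median of 26% in the third with the most downhill median reaction energies (-107.9 kcal/mol to -35.0 kcal/mol), 39% in the middle third, 51% in the third at the uphill end (-7.8 kcal/mol to +38.4 kcal/mol); this step's class, at -7.2 kcal/mol, belongs to the last third; for related steps textbooks know this direction, the more downhill the earlier the saddle point, as the Hammond postulate.

On a next step of this step's class allow for 4 points to either side of the class's median: eight of ten or more of its steps lie within that.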